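The ring of `C[C:1]1=[CH:9][C@H:6](c2ccccc2)[S:4](=O)(=O)[CH2:8]1` has five atoms. S4 carries two oxygens and is bonded to C6 and C8. C6 bears a phenyl group and a hydrogen, and C8 is a methylene carbon. C1 carries a methyl group, stands between C8 and C9, and has a double bond to C9. The step as drawn is `C[C:1]1=[CH:9][C@H:6](c2ccccc2)[S:4](=O)(=O)[CH2:8]1>>C[C:1](/[CH:9]=[CH:6]\c1ccccc1)=[CH2:8].O=[S:4]=O`. As drawn, from left to right, this step is a cheletropic loss of sulfur dioxide from a 3-sulfolene to a diene.

Which bonds change in the drawing? C6-S4 and C8-S4 break, and both carbons part from the same sulfur. C9-C1 drops to a single bond. C6-C9 rises to a double bond, and C1-C8 rises to a double bond. The phenyl group stays on C6 and the methyl group on C1 in the diene `C=C(C)/C=C\c1ccccc1`, and S4 leaves with both oxygens as `O=S=O`.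

Where was the geometry found? The saddle point and the minima on both sides were optimised at B3LYP-D3(BJ)/def2-SVP, and every other level named below is a single point on those geometries. Two questions remain open: how high is the barrier, and how far does that number differ from level to level?

Now the height. In what follows, energies are given in electronic energy at B3LYP-D3(BJ)/def2-SVP in the gas phase, unless something else is named, and a barrier is counted from the reactant at its lowest located minimum. The calculation arrives at a 20.0 kcal/mol barrier in electronic energy above the reactant at its lowest located minimum at B3LYP-D3(BJ)/def2-SVP in the gas phase. For the two ends of the step, the computed result is a reaction energy of 12.1 kcal/mol in electronic energy between the separate, relaxed molecules of the two sides at B3LYP-D3(BJ)/def2-SVP in the gas phase.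

What does B3LYP/6-31G(d) make of these structures? On those geometries the result is a 23.5 kcal/mol barrier in electronic energy above the reactant at its lowest located minimum at B3LYP/6-31G(d)//B3LYP-D3(BJ)/def2-SVP in the gas phase. For the two ends it returns a reaction energy of 7.6 kcal/mol in electronic energy between the separate, relaxed molecules of the two sides at B3LYP/6-31G(d)//B3LYP-D3(BJ)/def2-SVP in the gas phase. Set against B3LYP-D3(BJ)/def2-SVP, B3LYP/6-31G(d)//B3LYP-D3(BJ)/def2-SVP raises the barrier, counted from the reactant at its lowest located minimum, by 3.5 kcal/mol, both in electronic energy in the gas phase.

Next comes M06-2X/6-31G(d), which has the basis set of the level just named. What does it give? The saddle point stands at a 30.8 kcal/mol barrier in electronic energy above the reactant at its lowest located minimum at M06-2X/6-31G(d)//B3LYP-D3(BJ)/def2-SVP in the gas phase. The two ends are separated by a reaction energy of 18.8 kcal/mol in electronic energy between the separate, relaxed molecules of the two sides at M06-2X/6-31G(d)//B3LYP-D3(BJ)/def2-SVP in the gas phase. Set against B3LYP-D3(BJ)/def2-SVP, M06-2X/6-31G(d)//B3LYP-D3(BJ)/def2-SVP raises the barrier, counted from the reactant at its lowest located minimum, by 10.8 kcal/mol, both in electronic energy in the gas phase.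

And with another basis set, at M06-2X/def2-TZVP? On the same geometries the answer is a 32.9 kcal/mol barrier in electronic energy above the reactant at its lowest located minimum at M06-2X/def2-TZVP//B3LYP-D3(BJ)/def2-SVP in the gas phase. The two ends come out with a reaction energy of 19.6 kcal/mol in electronic energy between the separate, relaxed molecules of the two sides at M06-2X/def2-TZVP//B3LYP-D3(BJ)/def2-SVP in the gas phase. Set against B3LYP-D3(BJ)/def2-SVP, M06-2X/def2-TZVP//B3LYP-D3(BJ)/def2-SVP raises the barrier, counted from the reactant at its lowest located minimum, by 12.9 kcal/mol, both in electronic energy in the gas phase.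

One name is left: what does PBE0-D3(BJ)/def2-SVP, with the basis set of the geometry's own level, give? The saddle point stands at a 27.7 kcal/mol barrier in electronic energy above the reactant at its lowest located minimum at PBE0-D3(BJ)/def2-SVP//B3LYP-D3(BJ)/def2-SVP in the gas phase. For the two ends the result is a reaction energy of 23.3 kcal/mol in electronic energy between the separate, relaxed molecules of the two sides at PBE0-D3(BJ)/def2-SVP//B3LYP-D3(BJ)/def2-SVP in the gas phase. Set against B3LYP-D3(BJ)/def2-SVP, PBE0-D3(BJ)/def2-SVP//B3LYP-D3(BJ)/def2-SVP raises the barrier, counted from the reactant at its lowest located minimum, by 7.7 kcal/mol, both in electronic energy in the gas phase.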